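The bonds to be broken and made are named by the atom labels of the reaction as drawn, `CO[C:3]1=[CH:1][CH2:2][O:6][S@:8](=O)[CH2:4]1>>CO[C:3]([CH:1]=[CH2:2])=[CH2:4].O=[S:8]=[O:6]`. The step drawn here, read from left to right, is a retro-hetero-Diels-Alder loss of sulfur dioxide from a sultine to a diene. Two bonds break, C4-S8 and C2-O6, and each of them is a bond of the ring in the reactant. The reactant `CO[C:3]1=[CH:1][CH2:2][O:6][S@:8](=O)[CH2:4]1` is a ring of six atoms, which run from C3 through C1, C2, O6, S8 and C4 back to C3. C3 carries the methoxy group and is joined by the drawn double bond to C1, which carries one hydrogen. C2 is a methylene group between C1 and the ring oxygen O6. C4 is a methylene group between C3 and the sulfur atom S8. S8 is drawn with a defined configuration and has three neighbours in the reactant: O6, C4 and an exocyclic oxygen, which is doubly bonded and carries no label. Breaking C4-S8 and C2-O6 opens the ring and gives two molecules. In the diene `[CH2:2]=[CH:1][C:3](=[CH2:4])OC`, C4-C3 rises to a double bond and C1-C2 rises to a double bond, while C3-C1 drops to a single bond; C3 keeps the methoxy group, and C4 and C2 are now methylene ends. In sulfur dioxide `O=[S:8]=[O:6]`, O6-S8 rises to a double bond, and S8 bears the two oxygens alone. The geometries come from B3LYP-D3(BJ)/def2-SVP; the barriers, electronic energies in the gas phase, count from the reactant at its lowest located minimum. The barrier of this step: 17.9 kcal/mol at B3LYP-D3(BJ)/def2-SVP; 21.4 kcal/mol at ωB97M-V/def2-TZVP; the move, +3.5 kcal/mol. In its class, 78 steps computed alike, the same change comes to +5.6 kcal/mol in the median and to between +3.5 kcal/mol and +8.1 kcal/mol in eight of ten: this step lies at the lower edge of that span. For a next step of this class computed alike: add the class's median to the barrier at B3LYP-D3(BJ)/def2-SVP and allow for 2.5 kcal/mol: so near the sum came to the barrier at ωB97M-V/def2-TZVP in eight of ten or more of these steps. For this step the sum is 23.5 kcal/mol and the barrier at ωB97M-V/def2-TZVP 21.4 kcal/mol: 2.1 kcal/mol apart, within the allowance.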